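`[c:4]1([NH:8]Cc2ccc(OC)cc2)n2ccccc2[n:9][c:2]1-[c:1]1[c:6]([O:7]C)ccc[cH:3]1`

The part that moves is the bond C2-C1, which joins the five-membered ring of a fused bicyclic core to a benzene ring carrying a methoxy group.

`[c:4]1([NH:8]Cc2ccc(OC)cc2)n2ccccc2[n:9][c:2]1-[c:1]1[c:6]([O:7]C)ccc[cH:3]1`

The nitrogen on C4 carries H8 and a benzyl group with its own methoxy substituent, and the fused core pairs the five-membered ring with a six-membered ring through a shared bridgehead nitrogen. No bond forms or breaks: this is the passage of two linked aromatic rings through a common plane. Of the four atoms beside the axis, C6 bears a methoxy group, C3 bears a hydrogen, C4 bears a nitrogen substituent and N9 is bare. The origin of energies and geometries is a neural network potential, OrbMol v2. Going through the plane brings C4 past C3 and N9 past C6. Only this passage was computed, not the one that brings C4 past C6.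

The forecaster began from the pull of conjugation between the rings toward flatness and then weighed the uneven crowding at the bond. On the C4 edge, the amino nitrogen was seen pushing toward H3 on C3, a moderate steric strain, while on the N9 edge the lone pair of N9 was thought to face O7 on C6 and to cost mainly electrostatic repulsion. Neither contact looked like a hard clash between large groups, and the methoxy methyl was taken to point away from the ring junction and add little. A clearly twisted minimum was therefore predicted, easing both contacts while keeping part of the conjugation. H8 was imagined leaning toward the oxygen or the aromatic electron cloud, a weak attraction that flattening would lose at a slight extra cost. Flattening was also judged to regain conjugation that offset much of the strain, and the forecaster settled on a modest barrier with no severe clash.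

The potential was built to copy ωB97M-V in def2-TZVPD. The twist of one ring against the other reads 1° in the transition structure, against about 40° before the turn and about 50° after the turn. The forecast of 42° for the twist at the start was about 2° too wide. At the transition state the torsion C4-C2-C1-C6 comes to -179°. Where C4 passes C3, H8···H3 closes to 1.92 Å at the transition state. On the edge where N9 faces C6, the closest contact at the transition state is N9···O7 at 2.63 Å. The distance H8···O7 goes from 2.1 Å before the turn to 5.5 Å at the saddle and to 5.0 Å after the turn. C2-C1 is 1.47 Å before the turn, 1.48 Å at the saddle and 1.47 Å after the turn. The angle N9-C2-C1 goes from 120° before the turn to 122° in the transition state and to 123° after the turn. Gas-phase electronic energy is meant, measured from the starting form. The turn costs a climb of 11.4 kcal/mol to the saddle point. The path was followed from one starting conformer. Counted from the start, the final form is 3.1 kcal/mol higher. The calculation gives 8.3 kcal/mol for the reverse step. For the barrier the guess stood at 4.0 kcal/mol, 7.4 kcal/mol too low.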